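Let's start with what is drawn on the board: `Br[c:6]1[cH:5][cH:8]o[cH:1]1.O=C1C=CC(=O)[CH:7]=[C:3]1Cl>>O=C1C=CC(=O)[C@@H:7]2[C@@H:1]3O[C@@H:8]([CH:5]=[C:6]3Br)[C@:3]12Cl`. In the left-hand molecule, bromine sits on C6, next to C1, and the ring oxygen links C1 and C8. In the other molecule, chlorine sits on C3. Its neighbour C7 carries a hydrogen, and each of these two atoms has a carbonyl carbon as its other ring neighbour.

The step drawn here, read from left to right, is a Diels-Alder reaction.

C8-C3 and C1-C7 are the new bonds. C5-C6 rises to a double bond, and C3-C7 drops to a single bond. At the saddle point the reacting atoms form a ring of six atoms, and the arrangement is exo.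

The saddle point and the minima on both sides come from an optimisation at B3LYP-D3(BJ)/def2-SVP in gas phase. Every other level here is a single point on those structures. So we have two questions for the board. How high does this saddle point stand at each level? And what sign does the reaction energy take at each level?

For what comes next, energies are given in electronic energy at B3LYP-D3(BJ)/def2-SVP in the gas phase and a barrier is counted from the separated molecules, unless something else is named. The level of the geometry has a barrier that comes to 12.3 kcal/mol in electronic energy above the separated molecules at B3LYP-D3(BJ)/def2-SVP in the gas phase, and beside it stands a reaction energy of -8.3 kcal/mol in electronic energy between the separate, relaxed molecules of the two sides at B3LYP-D3(BJ)/def2-SVP in the gas phase.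

Now we take one functional after another, beginning with the levels that share the geometry's basis set. The next entry on our board carries a barrier that comes to 24.4 kcal/mol in electronic energy above the separated molecules at B3LYP/def2-SVP//B3LYP-D3(BJ)/def2-SVP in the gas phase, along with a reaction energy of 2.6 kcal/mol in electronic energy between the separate, relaxed molecules of the two sides at B3LYP/def2-SVP//B3LYP-D3(BJ)/def2-SVP in the gas phase. Here, going from B3LYP-D3(BJ)/def2-SVP to B3LYP/def2-SVP//B3LYP-D3(BJ)/def2-SVP, in electronic energy in the gas phase, raises the barrier, counted from the separated molecules, by 12.1 kcal/mol.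

We write up the next functional and find a barrier that comes to 8.3 kcal/mol in electronic energy above the separated molecules at PBE0-D3(BJ)/def2-SVP//B3LYP-D3(BJ)/def2-SVP in the gas phase, paired with a reaction energy of -17.0 kcal/mol in electronic energy between the separate, relaxed molecules of the two sides at PBE0-D3(BJ)/def2-SVP//B3LYP-D3(BJ)/def2-SVP in the gas phase. For this entry, going from B3LYP-D3(BJ)/def2-SVP to PBE0-D3(BJ)/def2-SVP//B3LYP-D3(BJ)/def2-SVP, in electronic energy in the gas phase, lowers the barrier, counted from the separated molecules, by 4.0 kcal/mol.

The third entry in this group shows a barrier that comes to 15.2 kcal/mol in electronic energy above the separated molecules at ωB97X-D/def2-SVP//B3LYP-D3(BJ)/def2-SVP in the gas phase, and its partner is a reaction energy of -14.0 kcal/mol in electronic energy between the separate, relaxed molecules of the two sides at ωB97X-D/def2-SVP//B3LYP-D3(BJ)/def2-SVP in the gas phase. On the same reckoning, going from B3LYP-D3(BJ)/def2-SVP to ωB97X-D/def2-SVP//B3LYP-D3(BJ)/def2-SVP, in electronic energy in the gas phase, raises the barrier, counted from the separated molecules, by 2.9 kcal/mol.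

The remaining two levels share a basis set of their own. One of them gives a barrier that comes to 17.7 kcal/mol in electronic energy above the separated molecules at M06-2X/def2-TZVP//B3LYP-D3(BJ)/def2-SVP in the gas phase, together with a reaction energy of -7.8 kcal/mol in electronic energy between the separate, relaxed molecules of the two sides at M06-2X/def2-TZVP//B3LYP-D3(BJ)/def2-SVP in the gas phase. In this case, going from B3LYP-D3(BJ)/def2-SVP to M06-2X/def2-TZVP//B3LYP-D3(BJ)/def2-SVP, in electronic energy in the gas phase, raises the barrier, counted from the separated molecules, by 5.4 kcal/mol.

That leaves a barrier that comes to 16.8 kcal/mol in electronic energy above the separated molecules at ωB97M-V/def2-TZVP//B3LYP-D3(BJ)/def2-SVP in the gas phase, which we write next to a reaction energy of -13.1 kcal/mol in electronic energy between the separate, relaxed molecules of the two sides at ωB97M-V/def2-TZVP//B3LYP-D3(BJ)/def2-SVP in the gas phase. For the final entry, going from B3LYP-D3(BJ)/def2-SVP to ωB97M-V/def2-TZVP//B3LYP-D3(BJ)/def2-SVP, in electronic energy in the gas phase, raises the barrier, counted from the separated molecules, by 4.5 kcal/mol.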